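The job in `COC(=O)[C:7]#[N+:2][S-:3].c1cc([C:4]2=[CH:9]CCC2)co1>>COC(=O)[C:7]1=[N:2][S:3][C@@:4]2(c3ccoc3)CCC[C@@H:9]12` is to make two bonds, C7-C9 and S3-C4; C7-N2 drops to a double bond and C9-C4 drops to a single bond. That is the whole list of changes, so go through it atom by atom, pencil in hand.

The left-hand partner is a short chain: the ester group on C7, then N2, then S3 at the end. As drawn, C7 is triply bonded to N2, N2 bears a formal plus charge and S3 a formal minus charge. The other partner is a cyclopentene with a furan ring on one alkene carbon. C4 carries that furan ring and has no hydrogen; C9, at the other end of the double bond, carries one hydrogen.

Which end goes where? In the product, C7 is bonded to C9 and S3 is bonded to C4. So the carbon end of the chain meets the hydrogen-bearing alkene carbon, and the sulfur end meets the furan-bearing one.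

Count neighbours to see the change. C7 starts with two and finishes with three: the ester carbon, N2 and C9. S3 starts with one and finishes with two: N2 and C4. N2 keeps its two neighbours. C4 and C9 each take on a fourth neighbour, and as drawn both are stereocentres in the product. The formal charges on N2 and S3 are gone from the product as drawn.

Nothing leaves: every atom of the two partners is in the product, and no hydrogen moves. The product's new ring has five atoms, one nitrogen, one sulfur and three carbons, and it shares one edge with the cyclopentane ring. The furan ring and the ester group stay on the atoms that carried them, and the three methylene groups stay as they are.

How high is the pass from the paired partners to this product?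

Each number in a solvent rests on single points at the gas-phase geometries, in electronic energy at B3LYP-D3(BJ)/def2-SVP, and is set against the gas phase; the barrier is counted from the complex of the two partners; up to 0.5 kcal/mol counts as about the same.

For this step the calculation gives a barrier of 11.3 kcal/mol in the gas phase.

For acetonitrile, the conductor-like model lowers the barrier by 0.7 kcal/mol; SMD raises it by 0.1 kcal/mol: the second counts as about the same as in the gas phase.

For toluene, the conductor-like model lowers the barrier by 0.4 kcal/mol; SMD raises it by 0.5 kcal/mol: both count as about the same as in the gas phase.

In the conductor-like model the barrier comes out about the same in acetonitrile and in toluene: 0.3 kcal/mol apart.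

By charge is meant the IAO charge.

The labelled atoms are C7, N2 and S3 of the chain and C4 and C9 of the cyclopentene: C7-C9 and S3-C4 form, C7-N2 drops to a double bond and C9-C4 drops to a single bond.

The labelled atoms bear about as much charge, whatever its sign, at the transition state as at the reactant end of the path.

Of every 100 steps computed alike whose labelled atoms bear about as much charge, signs aside, at the transition state, acetonitrile in the conductor-like model lowers the barrier in 46, leaves it about the same in 36 and raises it in 18: this step is one of the 46 with the lower barrier; in SMD acetonitrile leaves this step's barrier about the same.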